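The drawn structures come first, and the reaction reads `C(C[CH:4]=[CH2:1])N/C(=N\[H])NCCCCN.C1CC([C:3]#[N+:5][O-:7])CCC1>>[O:7]1[C@@H:4]([CH2:1][C:3](C2CCCCC2)=[N:5]1)CCN/C(=N\[H])NCCCCN`. Read left to right, the step is a cycloaddition of a nitrile oxide to a terminal alkene. In the substrate, one central carbon carries three nitrogens: an imine nitrogen, a nitrogen bearing the butenyl chain with its terminal alkene between C4 and C1, and a nitrogen bearing a chain that ends in an amino group. The cyclohexyl nitrile oxide has the linear unit of C3, N5 and O7, with a formal positive charge on N5 and a formal negative charge on O7. The product holds a new five-membered ring with one oxygen and one nitrogen in it. In that ring C3 and N5 share a double bond, and C3 carries the cyclohexyl group. The new bonds are C1-C3 and C4-O7.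

The forecaster was shown the drawings, the bonds that change, the method and what was asked, and no number. The forecaster reasoned that both new bonds would form in a single step. It reasoned that an alkene carrying only an alkyl chain would give neither partner much polar assistance. The forecaster expected the carbon end of the nitrile oxide to overlap well with the terminal carbon C1. It judged that C1-C3 would be the tighter of the two contacts. The forecaster expected the contact of O7 with C4 to be looser, and it reasoned that the alkyl substituent on C4 would keep O7 farther out. For the energy, the forecaster thought that bending the nitrile oxide unit would cost much of the barrier. It pictured the two partners as bound to each other before reaction. The forecaster expected some of that binding to be lost at the transition state, and it reasoned that this loss would add somewhat to the barrier.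

A neural network potential named OrbMol v2 provided energies and structures. The potential approximates ωB97M-V/def2-TZVPD. A small network trained on similar steps at the potential's target DFT level corrected geometries and energies alike. Throughout, barriers are counted from the partners' complex, in gas-phase electronic energy.

The new carbon-carbon bond is the first thing to examine, and the calculation sets a C1-C3 distance of 1.51 Å at the end of the path beside C1-C3 at 2.17 Å in the transition state. The guess of 2.25 Å for C1-C3 lay 0.08 Å too long. The carbon-oxygen bond comes next, where the optimised structures have a C4-O7 distance of 1.44 Å at the end of the path and a C4-O7 distance of 2.28 Å in the transition state. The guess of 2.37 Å for C4-O7 turned out 0.09 Å too long.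

Distances alone describe only part of the saddle point. Bond orders (Wiberg) and charges were taken from GFN2-xTB. For the two new bonds the computed structure shows a C1-C3 bond order of 0.27 at the saddle point and a C4-O7 bond order of 0.19. The alkene bond has a C1-C4 bond order of 1.68, and the nitrile oxide unit has a C3-N5 bond order of 2.11 and an N5-O7 bond order of 1.36. As for the charge on the two partners, the substrate has given up electron density at the saddle point, and the cyclohexyl nitrile oxide has taken up electron density at the transition state.

The energies remain. Over the whole step the calculation shows an energy change of -41.9 kcal/mol, between the path's two minima. The climb to the transition state comes out as an activation barrier of 19.5 kcal/mol. The blind guess of 16.0 kcal/mol for the barrier came out 3.5 kcal/mol too low. The start is one located arrangement of the partners, in one conformer, which need not be the lowest.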